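In `C[CH:2]=[CH2:1].C=[C:7]1N(C)[C:5]1=O>>C=[C:7]1N(C)[C:5](=O)[CH2:1][CH:2]1C`, which bonds change, how far does the barrier differ between two kinds of calculation, and what do I allow for on a next step of the same class?

The bonds C2-C7 and C1-C5 have to be made, the bond C5-C7 has to be broken, and C2-C1 drops to a single bond. Its class: steps of two public data sets, computed anew, in which bonds between the same elements form, break and change their order in the same pattern.

Let us take the two molecules in turn. The smaller one is propene. C1 is its terminal methylene carbon, with two hydrogens, and C2 is the inner carbon of the double bond, with one hydrogen and the methyl group.

The other molecule is a three-membered ring of C5, C7 and one nitrogen atom. That nitrogen bears a methyl group and is bonded to both ring carbons. C5 is a carbonyl carbon: it has a double bond to oxygen, and its other two bonds go to the nitrogen and to C7. C7 has a double bond to a methylene carbon outside the ring, and its other two bonds go to the nitrogen and to C5. Neither ring carbon bears a hydrogen. The two carbon-nitrogen bonds of the ring, the carbonyl group and the methylene group outside the ring stay as drawn.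

What is new in the product is a five-membered ring of the nitrogen, C5, C1, C2 and C7. C5 now bears C1 in its third bond beside the nitrogen and the carbonyl oxygen, C1 is a methylene carbon joined to C5 and C2, and C2 bears C7, C1, the methyl group and its hydrogen.

Geometries from B3LYP-D3(BJ)/def2-SVP; on them electronic energies in the gas phase, barriers from the separated molecules. This step's barrier reads 45.4 kcal/mol at B3LYP/def2-SVP and 38.5 kcal/mol at B3LYP-D3(BJ)/def2-SVP, a move by -6.9 kcal/mol. Of its class 189 steps are computed alike: for them that move has a median of -7.1 kcal/mol, and eight of ten lie between -8.6 kcal/mol and -5.6 kcal/mol: this step lies inside that span. A next step of this class computed alike: its barrier at B3LYP/def2-SVP plus the class's median, give or take 1.5 kcal/mol, is what to expect at B3LYP-D3(BJ)/def2-SVP: it held in eight of ten or more of these steps. This step's own sum, 38.3 kcal/mol, misses its barrier at B3LYP-D3(BJ)/def2-SVP by 0.2 kcal/mol: within the allowance; without the median added the miss is 6.9 kcal/mol; this step is one of the 189 steps counted.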